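`C=[C:5](/[C:7](N)=[CH:8]\C)[N:9](C)N`

Before any number is trusted, what has to happen to the bonds? N9-C8 forms, and that is the only new bond; no bond is broken outright. The open-chain reactant `C=[C:5](/[C:7](N)=[CH:8]\C)[N:9](C)N` carries N9 on C5, and C5 is joined to C7, which is joined to C8. Joining N9 to C8 therefore closes a four-membered ring in the product `C=[C:5]1[C-:7](N)[C@H:8](C)[N@+:9]1(C)N`. As drawn, C7-C8 drops to a single bond. N9, now bonded to four partners, bears a formal positive charge, and C7 bears a formal negative one. A neutral chain becomes a small ring with separated charges.

What must be known next? How high does the saddle point lie, and how much energy does the ring keep once it is closed? A convention is needed before either can be stated: unless something else is named, an energy here is an electronic energy at B3LYP-D3(BJ)/def2-SVP in the gas phase, and a barrier is counted from the minimum at the reactant end of the path. The geometries were all optimised at B3LYP-D3(BJ)/def2-SVP. For the ring closure the calculation finds a barrier of 65.0 kcal/mol in electronic energy above the minimum at the reactant end of the path at B3LYP-D3(BJ)/def2-SVP in the gas phase. The closed ring comes with a reaction energy of 56.6 kcal/mol in electronic energy between the minima at the two ends of the path at B3LYP-D3(BJ)/def2-SVP in the gas phase.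

A sceptic then asks how much of this number belongs to the chosen level. What does the dispersion term contribute? Single points with that term left out give a barrier of 65.6 kcal/mol in electronic energy above the minimum at the reactant end of the path at B3LYP/def2-SVP//B3LYP-D3(BJ)/def2-SVP in the gas phase. Stated as a difference, at B3LYP-D3(BJ)/def2-SVP, in electronic energy, the D3(BJ) dispersion term moves the barrier, counted from the minimum at the reactant end of the path, by 0.6 kcal/mol, which counts as about the same. For the two minima, the same single points yield a reaction energy of 57.3 kcal/mol in electronic energy between the minima at the two ends of the path at B3LYP/def2-SVP//B3LYP-D3(BJ)/def2-SVP in the gas phase.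

What does a level with another name for both functional and basis set say of the same saddle point? Here the computed value is a barrier of 66.0 kcal/mol in electronic energy above the minimum at the reactant end of the path at M06-2X/def2-TZVP//B3LYP-D3(BJ)/def2-SVP in the gas phase. The ring itself is assigned a reaction energy of 54.1 kcal/mol in electronic energy between the minima at the two ends of the path at M06-2X/def2-TZVP//B3LYP-D3(BJ)/def2-SVP in the gas phase. How does this barrier stand against that of the geometry's own level? The comparison is this: going from B3LYP-D3(BJ)/def2-SVP to M06-2X/def2-TZVP//B3LYP-D3(BJ)/def2-SVP, in electronic energy in the gas phase, moves the barrier, counted from the minimum at the reactant end of the path, by 1.0 kcal/mol, which counts as about the same.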